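`C[Si:4](C)(C)[CH2:8][C:9](Cc1ncco1)=[O:6]`

Si4-O6 is the bond to be made and Si4-C8 the bond to be broken in `C[Si:4](C)(C)[CH2:8][C:9](Cc1ncco1)=[O:6]>>C[Si:4](C)(C)[O:6][C:9](Cc1ncco1)=[CH2:8]`. As drawn, from left to right, this step is a 1,3-shift of a silyl group from carbon to oxygen.

The reactant is the ketone `C[Si:4](C)(C)[CH2:8][C:9](=[O:6])Cc1ncco1`, and the product is the silyl enol ether `[CH2:8]=[C:9](Cc1ncco1)[O:6][Si:4](C)(C)C`. The two structures are isomers, and neither carries a formal charge. In the reactant, C9 is the carbonyl carbon, joined to O6 by a double bond. C9 has two further neighbours, both of them methylene carbons. One is C8, the reacting carbon, which carries Si4 and two hydrogens. The other is an unlabelled methylene group that links C9 to an oxazole ring. This ring has five atoms: three carbons, one nitrogen and one oxygen. The ring carbon that carries the methylene link stands between the ring nitrogen and the ring oxygen.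

Si4 belongs to a trimethylsilyl group. Its three methyl groups stay on it throughout, and Si4 has four neighbours on both sides of the reaction. The fourth neighbour is C8 in the reactant and O6 in the product. C8 and O6 are both bonded to C9, and the silyl group moves between these two atoms.

Four bonds change among the four reacting atoms. Si4-O6 forms and Si4-C8 breaks. C8-C9 rises to a double bond, and C9-O6 drops to a single bond. As a result, O6 goes from one neighbour in the ketone to two in the product, where it bridges Si4 and C9. C8 loses its silicon neighbour and ends as a terminal methylene group, carrying its two hydrogens and doubly bonded to C9. C9 keeps the same three neighbours on both sides: C8, O6 and the methylene link. The product therefore has the silyloxy group and the oxazolylmethyl group on the same alkene carbon. No bond to hydrogen changes, and the oxazole ring and its methylene link are drawn identically on both sides.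

Counted from the minimum at the reactant end of the path, the energies are electronic, at B3LYP-D3(BJ)/def2-SVP in the gas phase; how far a bond has come is measured by the share made of its change in Wiberg bond order from end to end of the path. The step has a barrier of 36.0 kcal/mol and a reaction energy of -7.4 kcal/mol. The saddle point has Si4-O6 at 2.02 Å (bond order 0.37) and Si4-C8 at 2.31 Å (bond order 0.34). 53%: so far, on the mean, the two forming and breaking bonds have come at the saddle point; over 136 steps of the class, computed alike, the median is 54%, and the middle eight tenths run from 52% to 55%: this step lies at the lower edge of that span, within a point of its end. Halved at the median of their reaction energies, -7.9 kcal/mol, these steps show a median of 53% at the saddle points of the more downhill half and of 54% in the other half: within a point of each other: in this class the two halves do not part; this step is of the less downhill half. Three classes computed alike, in the order of their median reaction energies, each with that median and with the median of how far the bonds have come at its saddle points: 58 steps of the kind a 1,3-dipolar cycloaddition of an azomethine imine to an alkyne: -58.4 kcal/mol, 24%; 126 steps of the kind a Chapman rearrangement: -18.7 kcal/mol, 46%; this step's own class, 136 steps: -7.9 kcal/mol, 54%. A next step of this step's class has 2 points to allow for around the class's median: eight of ten or more of its steps keep within that.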